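Let us put the whole step on the board: `O=C(C(F)(F)F)[C:12]1=[CH:1][CH2:6][CH2:5][CH:7]=[CH:2]1.C[C:4]#[C:3]C>>O=C(C(F)(F)F)[c:12]1[cH:1][cH:6][cH:5][cH:7][cH:2]1.C/[CH:4]=[CH:3]\C`. On the left stands a six-membered ring, `O=C([C:12]1=[CH:1][CH2:6][CH2:5][CH:7]=[CH:2]1)C(F)(F)F`. The carbons that give up hydrogen, C6 and C5, are neighbours in that ring, and each is drawn as a ring methylene. C6 is bonded to C1 and C5 to C7, and each of these two carbons belongs to a ring double bond: C12-C1 on one side, C7-C2 on the other. The carbonyl bearing the trifluoromethyl group stands on C12, two bonds away from C6. The partner is `C[C:4]#[C:3]C`, where C4 and C3 are joined by a triple bond and each carries one methyl group. Reading across the arrow, C6-H6 and C5-H5 break, while H6-C4 and H5-C3 form. The ring on the right is a benzene ring, and C4-C3 is drawn double.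

As drawn, from left to right, this step is a transfer of two hydrogens from a cyclohexadiene to an alkyne, drawn as one step.

How high does the saddle point of this step lie, and how much does that number depend on the level we use? We have one set of geometries: the saddle point and the minima on both sides were optimised at B3LYP-D3(BJ)/def2-SVP, and every other level is a single point on those geometries. The setting, unless another is named: electronic energy, B3LYP-D3(BJ)/def2-SVP, the gas phase, with a barrier measured from the separated molecules.

We begin with what each change of level does to the barrier, and the dispersion term comes up for us at the start: at B3LYP-D3(BJ)/def2-SVP, in electronic energy, the D3(BJ) dispersion term lowers the barrier, counted from the separated molecules, by 6.6 kcal/mol. Now we exchange only the basis set: set against B3LYP-D3(BJ)/def2-SVP, B3LYP-D3(BJ)/6-31G(d)//B3LYP-D3(BJ)/def2-SVP raises the barrier, counted from the separated molecules, by 2.6 kcal/mol; both barriers are in electronic energy in the gas phase. Next we take another functional on the same basis set: set against B3LYP-D3(BJ)/def2-SVP, PBE0-D3(BJ)/def2-SVP//B3LYP-D3(BJ)/def2-SVP lowers the barrier, counted from the separated molecules, by 2.6 kcal/mol; both barriers are in electronic energy in the gas phase. A third functional enters with two basis sets, and with the one we write up on the board now, set against B3LYP-D3(BJ)/def2-SVP, ωB97X-D/6-311+G(d,p)//B3LYP-D3(BJ)/def2-SVP raises the barrier, counted from the separated molecules, by 8.2 kcal/mol; both barriers are in electronic energy in the gas phase. With the other, set against B3LYP-D3(BJ)/def2-SVP, ωB97X-D/def2-SVP//B3LYP-D3(BJ)/def2-SVP raises the barrier, counted from the separated molecules, by 5.3 kcal/mol; both barriers are in electronic energy in the gas phase.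

Now for the barriers themselves, level by level: with the saddle point and the minima on both sides kept as optimised at B3LYP-D3(BJ)/def2-SVP, the barrier in electronic energy above the separated molecules in the gas phase comes to 24.1 kcal/mol at B3LYP-D3(BJ)/def2-SVP, 30.7 kcal/mol at B3LYP/def2-SVP, 26.7 kcal/mol at B3LYP-D3(BJ)/6-31G(d), 21.5 kcal/mol at PBE0-D3(BJ)/def2-SVP, 32.3 kcal/mol at ωB97X-D/6-311+G(d,p) and 29.4 kcal/mol at ωB97X-D/def2-SVP.

What energy separates the two sides of the arrow? On the geometry's own level we write down a reaction energy of -46.4 kcal/mol in electronic energy between the separate, relaxed molecules of the two sides at B3LYP-D3(BJ)/def2-SVP in the gas phase. Beside it we put a reaction energy of -45.6 kcal/mol in electronic energy between the separate, relaxed molecules of the two sides at B3LYP/def2-SVP//B3LYP-D3(BJ)/def2-SVP in the gas phase. The next entry on our board is a reaction energy of -46.5 kcal/mol in electronic energy between the separate, relaxed molecules of the two sides at B3LYP-D3(BJ)/6-31G(d)//B3LYP-D3(BJ)/def2-SVP in the gas phase. After that comes a reaction energy of -46.0 kcal/mol in electronic energy between the separate, relaxed molecules of the two sides at PBE0-D3(BJ)/def2-SVP//B3LYP-D3(BJ)/def2-SVP in the gas phase. The calculation then gives a reaction energy of -43.1 kcal/mol in electronic energy between the separate, relaxed molecules of the two sides at ωB97X-D/6-311+G(d,p)//B3LYP-D3(BJ)/def2-SVP in the gas phase. We close the column with a reaction energy of -44.6 kcal/mol in electronic energy between the separate, relaxed molecules of the two sides at ωB97X-D/def2-SVP//B3LYP-D3(BJ)/def2-SVP in the gas phase.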